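Look at what sits on the reacting atoms in `COC[CH2:7][OH:6].CC[N:9]=[C:8](C)C>>COC[CH:7]=[O:6].CC[NH:9][CH:8](C)C`. C7 carries H7 and a methoxymethyl group, and its neighbour O6 carries H6. In the imine `CC[N:9]=[C:8](C)C`, C8 carries two methyl groups and N9 carries an ethyl group. The cyanomethyl member swaps that one group: its imine is `C[C:8](C)=[N:9]CC#N`, with a cyanomethyl group on N9, and the alcohol `COCCO` stays as it is.

Which bonds change? H7-C8 and H6-N9 form, H7-C7 and O6-H6 break, C7-O6 rises to a double bond and C8-N9 drops to a single bond. The varied group stands on N9, an atom that gains a bond.

What would you forecast from these structures alone? The forecaster reasoned that the hydride shift onto C8 would dominate the barrier. It expected the cyanomethyl group to pull density out of the imine and make C8 more eager for H7. It thought the ethyl group would do the opposite. The forecaster reasoned that N9 would be a weaker base with the cyanomethyl group, and that this would offset the gain at C8 only in part. The forecaster concluded that the cyanomethyl member would have the lower barrier, and it guessed a size for the gap.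

Here the level is ωB97M-V/def2-TZVP//B3LYP-D3(BJ)/def2-SVP in the gas phase, energies are told in electronic energy and a barrier is measured from the separated molecules, save where something else is named. The blind forecast that the cyanomethyl member would have the lower barrier does not hold: the barrier in electronic energy above the separated molecules at ωB97M-V/def2-TZVP//B3LYP-D3(BJ)/def2-SVP in the gas phase for the ethyl member, 27.7 kcal/mol, is lower than that for the cyanomethyl member, 30.7 kcal/mol. As for the size of the gap, the blind forecast of 2.5 kcal/mol for the gap by which the cyanomethyl member would lie below the other, both barriers taken in electronic energy above the separated molecules at ωB97M-V/def2-TZVP//B3LYP-D3(BJ)/def2-SVP in the gas phase, came out 5.5 kcal/mol too large. What does the swap do to the barrier, then? The barrier in electronic energy above the separated molecules at ωB97M-V/def2-TZVP//B3LYP-D3(BJ)/def2-SVP in the gas phase of the cyanomethyl member lies 3.0 kcal/mol above that of the ethyl member.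

Now open up the two transition states. The charges are IAO charges and the bond orders are of Wiberg's kind, in the IAO basis, at B3LYP-D3(BJ)/def2-SVP. Start with H6-N9, the bond that forms at the atom carrying the varied group. H6-N9 at the transition state of the ethyl member, 1.10 Å, is shorter than that bond at the transition state of the cyanomethyl member, 1.14 Å. Stay with H6 and take the bond on its other side: O6-H6 at the transition state of the ethyl member, 1.49 Å, is longer than that bond at the transition state of the cyanomethyl member, 1.37 Å. And the charge on O6? The charge on O6 at the transition state of the cyanomethyl member, -0.54 e, is more positive than that at the transition state of the ethyl member, -0.57 e. How do these two bonds stand within each member? O6-H6 and H6-N9 are about equally far along at the transition state of the ethyl member, and at the transition state of the cyanomethyl member, O6-H6 and H6-N9 are about equally far along.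

Next comes H7, the other hydrogen on the move. The two members are about the same in the H7-C8 distance, the H7-C7 distance, the charge on H7, the charge on C7, the charge on H6, the charge on C8 and the charge on N9, all at the transition state. Within each member, how do the two bonds at H7 stand? H7-C7 and H7-C8 are about equally far along at the transition state of the ethyl member, and H7-C7 and H7-C8 are about equally far along at the transition state of the cyanomethyl member. How do the two hydrogens compare? At the transition state of the ethyl member, H6-N9 is further along than H7-C8, and at the transition state of the cyanomethyl member, H7-C8 is less advanced than H6-N9. Where on the path does the saddle point stand? The transition state is central in both members.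

And where does the step end? The reaction energy in electronic energy between the separate, relaxed molecules of the two sides at ωB97M-V/def2-TZVP//B3LYP-D3(BJ)/def2-SVP in the gas phase for the cyanomethyl member, -0.6 kcal/mol, is lower than that for the ethyl member, 1.0 kcal/mol. One last look at the two barriers: the barrier in electronic energy above the separated molecules at B3LYP-D3(BJ)/def2-SVP in the gas phase for the cyanomethyl member, 19.3 kcal/mol, is higher than that for the ethyl member, 17.1 kcal/mol.

Does the O6-H6 distance at the transition state go along with the barrier in this pair?

In this pair the lower barrier in electronic energy above the separated molecules at ωB97M-V/def2-TZVP//B3LYP-D3(BJ)/def2-SVP in the gas phase goes with the longer O6-H6 distance at the transition state.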